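At what point between the two open partners and the ring does the saddle point of `C/[N+:9]([CH2-:5])=[CH:7]\C#N.C[N:6]=[CH2:4]>>C[N:9]1[CH2:5][CH2:4][N:6](C)[CH:7]1C#N` lie? As drawn, from left to right, this step is a 1,3-dipolar cycloaddition of an azomethine ylide to an imine. Partner A is `[CH2-:5]/[N+:9](C)=[CH:7]/C#N`, which bears C5, C7 and N9, and partner B is `[CH2:4]=[N:6]C`, which bears C4 and N6. In partner A, C7 carries the cyano group, N9 carries a methyl group and a formal positive charge, and C5 is a methylene end with a formal negative charge. In partner B, N6 carries a methyl group and C4 is a methylene end. The product is a five-membered ring. Two bonds have to form, C7-N6 and C5-C4, and N6-C4 and C7-N9 each drop to a single bond.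

Are the two new contacts equally long at the saddle point, and how far has each come? The optimised endo structure has a single imaginary frequency of 370i cm-1 and C7-N6 at 2.35 Å and C5-C4 at 2.15 Å at the transition state. For scale, the ring has C7-N6 measuring 1.44 Å at the product end of the path and C5-C4 measuring 1.54 Å. By bond order is meant the Wiberg bond order in the IAO basis, by charge the IAO charge, at B3LYP-D3(BJ)/def2-SVP. In these terms, the bond order of C5-C4 at the transition state, 0.41, is larger than that of C7-N6, 0.27. Among the bonds already present, the structure has a bond order of 1.57 for N6-C4 at the transition state and a bond order of 1.27 for C5-N9. The two forming bonds have made 32% of their change in bond order on average, and the saddle point is early. The path has a single stage.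

Which partner supplies electrons to the other? Partner A has given up 0.16 e of charge at the transition state. Among the frontier orbitals, the gap from the HOMO of partner A to the LUMO of partner B at B3LYP-D3(BJ)/def2-SVP, 5.0 eV, is smaller than the gap from the HOMO of partner B to the LUMO of partner A at B3LYP-D3(BJ)/def2-SVP, 5.4 eV.

What does it cost to bend each partner into its shape at the saddle point? As for the energies, the level is ωB97M-V/def2-TZVP//B3LYP-D3(BJ)/def2-SVP in the gas phase, the energies are given in electronic energy and a barrier is counted from the complex of the two partners, unless something else is named. The electronic distortion energy of partner B at B3LYP-D3(BJ)/def2-SVP in the gas phase, 8.2 kcal/mol, is smaller than that of partner A, 11.9 kcal/mol. Set against this cost is an electronic interaction energy of -18.3 kcal/mol between the two distorted partners at the transition state at B3LYP-D3(BJ)/def2-SVP in the gas phase.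

How high is the climb, and where does the step end? The calculation gives a 9.7 kcal/mol barrier at ωB97M-V/def2-TZVP//B3LYP-D3(BJ)/def2-SVP in the gas phase, in electronic energy, above the complex of the two partners. The closed ring comes with a reaction energy of -51.2 kcal/mol at ωB97M-V/def2-TZVP//B3LYP-D3(BJ)/def2-SVP in the gas phase, in electronic energy, between the minima at the two ends of the path.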